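`Fc1c(F)c(F)c(C[C:2]#[CH:8])c(F)c1F.C[S:1][OH:5]`

You have to make C8-H5 and C2-S1 and break O5-H5, and here is the reaction that asks for it: `Fc1c(F)c(F)c(C[C:2]#[CH:8])c(F)c1F.C[S:1][OH:5]>>C[S@@:1]([C:2](Cc1c(F)c(F)c(F)c(F)c1F)=[CH2:8])=[O:5]`. The step drawn here, read from left to right, is a syn addition of a sulfenic acid to an alkyne over five centres, giving the vinyl sulfoxide. What are the two molecules? On the left you have `[CH:8]#[C:2]Cc1c(F)c(F)c(F)c(F)c1F`, a terminal alkyne: C8 carries one hydrogen and is joined by a triple bond to C2. What sits on C2? A methylene group, and that methylene group is attached to a six-membered benzene ring whose five remaining ring carbons each carry a fluorine. The partner is `C[S:1][OH:5]`, the sulfenic acid: S1 carries a methyl group and O5, and O5 carries H5. Which alkyne carbon takes which atom? S1 bonds to C2, the inner alkyne carbon that holds the methylene group, and H5 bonds to C8, the terminal one. What is new in the product, `[CH2:8]=[C:2](Cc1c(F)c(F)c(F)c(F)c1F)[S@:1](C)=[O:5]`? C8 bears two hydrogens, and C8-C2 is drawn as a double bond. C2 bears S1 and the methylene group. S1 bears the methyl group, C2 and O5, and O5 is drawn as a doubly bonded oxygen with no hydrogen on it. The drawing also gives S1 one defined configuration. Both barriers count from the separated molecules, at B3LYP-D3(BJ)/def2-SVP in the gas phase, with geometries and harmonic frequencies of that level; in this class two molecules meet at the saddle point. The zero-point energy is the vibrational energy left at absolute zero; the saddle point's share less the starting point's is added to the electronic barrier. This step's correction, -1.3 kcal/mol, is the barrier with zero-point energy, 2.9 kcal/mol, less the electronic barrier, 4.2 kcal/mol. The class is counted over 338 steps: their median correction is -1.3 kcal/mol, and four in five of them fall between -1.6 kcal/mol and -0.7 kcal/mol; the step told here lies inside that range. Take 1.3 kcal/mol off a further step's electronic barrier to estimate its barrier with zero-point energy; of the class's counted steps at least four in five lay within the margin, 0.6 kcal/mol. Applied here the rule yields 2.9 kcal/mol, the calculation 2.9 kcal/mol; that leaves 0.0 kcal/mol, which is inside the margin.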